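We begin at the board with the drawing itself: `Cl[C:2]([CH:7]=[CH2:6])=[CH2:4].CC[C:8](C)=[S:5]>>CC[C@:8]1(C)[CH2:6][CH:7]=[C:2](Cl)[CH2:4][S:5]1`. Partner A is `[CH2:6]=[CH:7][C:2](=[CH2:4])Cl`, which bears C2, C4, C6 and C7, and partner B is `CC[C:8](C)=[S:5]`, which bears S5 and C8. On partner A, a chlorine sits on C2, next to the methylene end C4, while the other methylene end, C6, is joined to C7, which carries one hydrogen. On partner B, C8 carries a methyl group and an ethyl group and is double-bonded to S5.

As drawn, from left to right, this step is a hetero-Diels-Alder reaction of a diene with a thiocarbonyl compound.

Two bonds form, C6-C8 and C4-S5. The product as drawn holds a six-membered ring, with the chlorine still on C2. In that ring, C7-C2 rises to a double bond, C6-C7 and C2-C4 drop to a single bond, and C8-S5 drops to a single bond.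

How long are the two new bonds at the saddle point? We find lengths of 2.28 Å for C6-C8 and 2.52 Å for C4-S5 at the transition state. The product then has C6-C8 measuring 1.55 Å at the product end of the path and C4-S5 measuring 1.84 Å.

Now we need a yardstick for progress. By bond order is meant the Wiberg bond order in the IAO basis, by charge the IAO charge, at B3LYP-D3(BJ)/def2-SVP. The optimised structure has C6-C8 with a bond order of 0.33 at the transition state and C4-S5 with a bond order of 0.33. Which of the two has come further? At the transition state, C4-S5 and C6-C8 are about equally far along. On average the two forming bonds stand at 34% of their change in bond order at the transition state, and the saddle point is early. The path runs in one stage.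

Which partner gives electrons? Among the frontier orbitals, the gap from the HOMO of partner A to the LUMO of partner B at B3LYP-D3(BJ)/def2-SVP, 4.9 eV, is larger than the gap from the HOMO of partner B to the LUMO of partner A at B3LYP-D3(BJ)/def2-SVP, 4.5 eV. Partner A has given up 0.09 e of charge at the transition state, and partner B has taken up 0.09 e of charge at the transition state.

How high is the climb, then? Unless something else is named, barriers are counted from the separated molecules and given in free energy (harmonic, 1 M), in the gas phase, at ωB97M-V/def2-TZVP//B3LYP-D3(BJ)/def2-SVP. The calculation gives a barrier of 27.4 kcal/mol at ωB97M-V/def2-TZVP//B3LYP-D3(BJ)/def2-SVP in the gas phase, in free energy (harmonic, 1 M), above the separated molecules. And where does the step end? We compute a reaction energy of -24.2 kcal/mol at ωB97M-V/def2-TZVP//B3LYP-D3(BJ)/def2-SVP in the gas phase, in free energy (harmonic, 1 M), between the separate, relaxed molecules of the two sides.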